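The forecaster could see the two drawn molecules, the list of bonds that change, the level of theory and the medium; it could see no energy, no length and no bond order from the calculation. The step is `[BH3-:4][NH3+:2].C/[N:5]=[CH:3]/C1OCCO1>>[BH2:4][NH2:2].C[NH:5][CH2:3]C1OCCO1`. In the naming used below, partner A is `[BH3-:4][NH3+:2]`, which bears N2, B4, H4 and H2, and partner B is `C/[N:5]=[CH:3]/C1OCCO1`, which bears C3 and N5. Read off the drawing, partner A carries a formal negative charge on B4 and a formal positive charge on N2, with hydrogen atoms on both. Partner B holds the double bond C3-N5, a methyl group on N5 and a five-membered ring with two oxygen atoms attached to C3. H4 leaves boron, and B4-H4 breaks. H4-C3 forms. H2 leaves N2, and H2-N2 breaks. H2-N5 forms. The products are `BN` and the amine `CNCC1OCCO1`.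

From these structures the forecaster pictured both hydrogen atoms passing across in a single cyclic arrangement of the reacting atoms. The forecaster reasoned that the hydrogen on boron is the more polarised (a mistake, as the N-H bond is more polar than the B-H bond) and more labile of the two, so its transfer to carbon should run ahead of the transfer from nitrogen to nitrogen. The new bond to C3 was therefore expected to be partly made yet still long at the saddle point. The bond from H2 to N2 was expected to be stretched only a little, with H2 expected to stay closer to its old nitrogen than to the new one. The forecaster judged that the saddle point as a whole would lie about midway between the two sides, which it called central. On the energy, the forecaster assumed a moderate intrinsic cost for a double transfer to a neutral acceptor. It reasoned that bringing two free molecules into a tight cyclic arrangement would add an entropic penalty to the free energy, so the barrier should come out clearly above that intrinsic cost.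

The geometry of the saddle point comes next, starting with the hydrogen that travels from boron to carbon. The optimised structure has an H4-C3 distance of 1.49 Å at the transition state, against an H4-C3 distance of 1.11 Å at the product end of the path. For this contact, the blind forecast of 1.45 Å for H4-C3 at the transition state is 0.04 Å shorter than the calculated value and counts as a hit. The bond that H4 gives up stands at a B4-H4 distance of 1.37 Å, compared with a B4-H4 distance of 1.23 Å at the reactant end of the path. The second hydrogen sits between the two nitrogen atoms, with an H2-N2 distance of 1.23 Å at the transition state set against an H2-N2 distance of 1.04 Å at the reactant end of the path. The blind forecast of 1.15 Å for H2-N2 at the transition state is 0.08 Å shorter than the calculated value and counts as a hit. On the acceptor side of H2 the structure shows an H2-N5 distance of 1.37 Å.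

Lengths alone leave open how much of each bond has changed, and here by bond order is meant the Wiberg bond order in the IAO basis, by charge the IAO charge, at B3LYP-D3(BJ)/def2-SVP. On that measure H4-C3 has made 39% of its change in bond order at the transition state, and H2-N2 has made 37% of its change in bond order. Across all of them, the four forming and breaking bonds have made 39% of their change in bond order on average, and the calculation assigns a synchronicity of 0.97 at the transition state. Regarding the place of the saddle point on the path, the blind forecast that the transition state would be central does not hold: this is an early transition state.

The height of the barrier remains. As a convention, barriers are counted from the separated molecules; unless something else is named they are given in free energy (harmonic, 1 M), in the gas phase, at ωB97M-V/def2-TZVP//B3LYP-D3(BJ)/def2-SVP. The whole step comes with a reaction energy in free energy (harmonic, 1 M) between the separate, relaxed molecules of the two sides at ωB97M-V/def2-TZVP//B3LYP-D3(BJ)/def2-SVP in the gas phase that comes to -27.7 kcal/mol. The climb to the saddle point is a 19.0 kcal/mol barrier in free energy (harmonic, 1 M) above the separated molecules at ωB97M-V/def2-TZVP//B3LYP-D3(BJ)/def2-SVP in the gas phase. Set beside this value, the blind forecast of 28.0 kcal/mol for the barrier in free energy (harmonic, 1 M) above the separated molecules at ωB97M-V/def2-TZVP//B3LYP-D3(BJ)/def2-SVP in the gas phase lies 9.0 kcal/mol over the calculated value.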